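Two carbons flank the ring oxygen in the reactant of `Fc1cccc([C@H:7]2O[CH2:1][CH:3]=[CH:5]2)c1>>Fc1cccc(-[c:7]2o[cH:1][cH:3][cH:5]2)c1.[H][H]`, and both are reacting atoms: C7 carries a meta-fluorophenyl group and the hydrogen H7, while C1 carries two hydrogens, H1 among them. As drawn, from left to right, this step is a loss of dihydrogen from a five-membered ring (a 1,4-elimination across the ring). The reactant `Fc1cccc([C@@H:7]2[CH:5]=[CH:3][CH2:1]O2)c1` is a dihydrofuran with an aryl substituent. Its five-membered ring runs from C7 through the ring oxygen to C1, on to C3 and C5, and back to C7, and it holds one double bond, between C3 and C5. C7 is a stereocentre with four different groups: H7, the aryl ring, the ring oxygen and C5. C1 is a methylene carbon between the ring oxygen and C3. C3 and C5 bear one hydrogen each, and these two hydrogens stay in place. The fluorine stands on the aryl ring, meta to the carbon joined to C7. Two bonds break, C7-H7 and C1-H1. One bond forms, H7-H1, and the two hydrogens from opposite sides of the ring oxygen leave as dihydrogen, `[H][H]`. Within the ring, C7-C5 rises to a double bond, C3-C1 rises to a double bond, and C5-C3 drops to a single bond. The two ring carbon-oxygen bonds and the bond from C7 to the aryl ring keep their drawn order. The product `Fc1cccc(-[c:7]2[cH:5][cH:3][cH:1]o2)c1` is a furan with two ring double bonds; C7 now bears the aryl group as its one substituent, and C1 a single hydrogen. Barriers from the reactant at its lowest located minimum, in electronic energy, in the gas phase, on geometries optimised at B3LYP-D3(BJ)/def2-SVP. At B3LYP-D3(BJ)/def2-SVP this step's barrier is 48.5 kcal/mol, at B3LYP-D3(BJ)/def2-TZVP 50.1 kcal/mol: a move by +1.6 kcal/mol. Eight of ten of the 149 steps of its class computed alike show a move between +0.3 kcal/mol and +1.7 kcal/mol, with a median of +0.9 kcal/mol: this step lies inside that span. Add the class's median to a barrier at B3LYP-D3(BJ)/def2-SVP: in eight of ten or more of these steps the sum lay within 0.8 kcal/mol of the barrier at B3LYP-D3(BJ)/def2-TZVP; on a next step of the class allow for as much. Held against this step: the sum, 49.4 kcal/mol, lies 0.7 kcal/mol from the barrier at B3LYP-D3(BJ)/def2-TZVP, 50.1 kcal/mol: inside the allowance.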